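Note what hangs on the reacting atoms in `C/[CH:2]=[CH:5]/[CH2:3][CH2:9]/[CH:1]=[CH:8]/c1ccc(Cl)cc1>>C[C@@H:2]([CH:5]=[CH2:3])[C@H:8](c1ccc(Cl)cc1)[CH:1]=[CH2:9]`: a methyl group sits on C2, a para-chlorophenyl group sits on C8, and C3 and C9 are plain methylene carbons joined to each other. C2-C5 and C1-C8 are the two double bonds of the reactant.

Reading across the arrow: C2-C8 forms and C3-C9 breaks. C5-C3 rises to a double bond, C9-C1 rises to a double bond, C2-C5 drops to a single bond, and C1-C8 drops to a single bond. As drawn, from left to right, this step is a Cope rearrangement. The reacting atoms make a ring of six atoms at the transition state, and its shape is a boat, roughly the boat form of cyclohexane and not its chair form.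

From the structures the forecaster reasoned that the aryl group would lose its conjugation with the alkene. The forecaster judged that the new C2-C8 bond would be weaker than the C3-C9 bond that goes. The forecaster concluded that the step should run uphill toward a less substituted, less conjugated diene. The forecaster reasoned that eclipsing would raise the boat barrier above that of the parent chair. The forecaster expected the aryl group at C8 to lower the barrier somewhat and the methyl group at C2 to add a small effect.

Time to put energies on this: energies are given in electronic energy at ωB97M-V/def2-TZVP//B3LYP-D3(BJ)/def2-SVP in the gas phase and a barrier is counted from the reactant at its lowest located minimum, unless something else is named. The calculation gives a 47.5 kcal/mol barrier in electronic energy above the reactant at its lowest located minimum at ωB97M-V/def2-TZVP//B3LYP-D3(BJ)/def2-SVP in the gas phase. On the climb itself, the blind forecast of 37.0 kcal/mol for the barrier in electronic energy above the reactant at its lowest located minimum at ωB97M-V/def2-TZVP//B3LYP-D3(BJ)/def2-SVP in the gas phase turned out 10.5 kcal/mol too low.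

Now the kinds of energy, one at a time, starting from the bare electronic energy. Zero-point energy is the energy that vibrations keep even in their lowest state. Including it, the same saddle point has a 45.8 kcal/mol barrier in electronic energy with zero-point energy above the reactant at its lowest located minimum at ωB97M-V/def2-TZVP//B3LYP-D3(BJ)/def2-SVP in the gas phase. Enthalpy gives a 45.4 kcal/mol barrier in enthalpy above the reactant at its lowest located minimum at ωB97M-V/def2-TZVP//B3LYP-D3(BJ)/def2-SVP in the gas phase. Free energy with harmonic modes comes to a 47.7 kcal/mol barrier in free energy (harmonic, 1 atm) above the reactant at its lowest located minimum at ωB97M-V/def2-TZVP//B3LYP-D3(BJ)/def2-SVP in the gas phase. Moving to the other standard state gives a 47.7 kcal/mol barrier in free energy (harmonic, 1 M) above the reactant at its lowest located minimum at ωB97M-V/def2-TZVP//B3LYP-D3(BJ)/def2-SVP in the gas phase. Low modes after Grimme give a 47.0 kcal/mol barrier in free energy (low modes after Grimme, 1 atm) above the reactant at its lowest located minimum at ωB97M-V/def2-TZVP//B3LYP-D3(BJ)/def2-SVP in the gas phase. That treatment at the other standard state gives a 47.0 kcal/mol barrier in free energy (low modes after Grimme, 1 M) above the reactant at its lowest located minimum at ωB97M-V/def2-TZVP//B3LYP-D3(BJ)/def2-SVP in the gas phase.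

Last, where the step leads. The path ends with a reaction energy that comes to 5.2 kcal/mol in electronic energy between the minima at the two ends of the path at ωB97M-V/def2-TZVP//B3LYP-D3(BJ)/def2-SVP in the gas phase. The same two ends show a reaction energy that comes to 8.0 kcal/mol in electronic energy between the minima at the two ends of the path at B3LYP-D3(BJ)/def2-SVP in the gas phase. Reactant and product on their own give a reaction energy that comes to 5.0 kcal/mol in electronic energy between the reactant and the product, each at its lowest located minimum at ωB97M-V/def2-TZVP//B3LYP-D3(BJ)/def2-SVP in the gas phase. The blind forecast of 5.5 kcal/mol for the reaction energy in electronic energy between the reactant and the product, each at its lowest located minimum at ωB97M-V/def2-TZVP//B3LYP-D3(BJ)/def2-SVP in the gas phase turned out 0.5 kcal/mol too high, which counts as a hit.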